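`COC(OC)/C(C)=[C:4]1\[CH2:5][C:8](=O)[O:3]1`

Notes for later. What sits on the reacting atoms: C4 carries an exocyclic double bond to a carbon bearing a methyl group and a dimethoxymethyl group, C5 is a methylene with two hydrogens, C8 is a carbonyl carbon with its own exocyclic oxygen, and O3 is the ring oxygen. The step as drawn is `COC(OC)/C(C)=[C:4]1\[CH2:5][C:8](=O)[O:3]1>>COC(OC)C(C)=[C:4]=[CH2:5].O=[C:8]=[O:3]`. As drawn, from left to right, this step is a loss of carbon dioxide from a 4-alkylidene beta-lactone to an allene.

One molecule stands on the left and two on the right. The lactone ring has four atoms. Its bonds are C4-C5, C5-C8, C8-O3 and O3-C4, so O3 links C4 to C8 on one side and C5 links them on the other. Two bonds break: C5-C8 and O3-C4. C5-C4 rises to a double bond. C8-O3 rises to a double bond. No pair of atoms is newly joined on the right. In the allene, C4 is the central carbon, double-bonded to C5 and to the carbon with the methyl and dimethoxymethyl groups. The other product is carbon dioxide, with C8 as its carbon, and O3 and the former carbonyl oxygen as its two oxygens.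

Electronic energies in the gas phase are used throughout; only the level of the energy changes: the geometries are those of B3LYP-D3(BJ)/def2-SVP; by reaction energy is meant the difference between the separate, relaxed molecules of the two sides. This step's reaction energy is 2.6 kcal/mol at M06-2X/def2-TZVP and 3.7 kcal/mol at ωB97M-V/def2-TZVP: the reaction energy shifts by +1.1 kcal/mol. For this class (60 counted steps), the median shift is +1.5 kcal/mol, with eight of ten between +1.3 kcal/mol and +2.1 kcal/mol; among those counted, this step lies under that span. For a further step of this class, the estimate of the reaction energy at ωB97M-V/def2-TZVP is the value at M06-2X/def2-TZVP plus 1.5 kcal/mol, give or take 0.6 kcal/mol, as far as that span reaches from the median; it is the shift's spread that the margin measures: how near either level comes to the true value is another matter. Applied to this step, the rule turns 2.6 kcal/mol into 4.1 kcal/mol (plus 1.5 kcal/mol); at ωB97M-V/def2-TZVP the calculation gives 3.7 kcal/mol, 0.4 kcal/mol away, inside the margin; since the margin is the span's longer side, a step beyond the end nearer the median can still lie inside it.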